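`COC(=O)[C@:4]12[CH:11]=[CH:10][C@H:8]([CH2:9][CH2:3]1)[C:7](C#N)=[C:5]2C#N`

Which bonds change in this step, and what separates its barrier in two calculations on one set of geometries?

Start with the groups on the reacting atoms: a methyl ester group sits on C4, and cyano groups sit on C5 and C7, in the reaction as drawn: `COC(=O)[C@:4]12[CH:11]=[CH:10][C@H:8]([CH2:9][CH2:3]1)[C:7](C#N)=[C:5]2C#N>>COC(=O)[c:4]1[cH:11][cH:10][cH:8][c:7](C#N)[c:5]1C#N.[CH2:9]=[CH2:3]`. The step drawn here, read from left to right, is a retro-Diels-Alder loss of an alkene from a bicyclooctadiene to an arene.

The reactant `COC(=O)[C@:4]12[CH:11]=[CH:10][C@H:8]([CH2:9][CH2:3]1)[C:7](C#N)=[C:5]2C#N` is bicyclic, and C4 and C8 are its two bridgeheads. Three bridges join them. One bridge is C11 and C10, linked by a double bond. Another is C5 and C7, also linked by a double bond, with C5 attached to C4 and C7 attached to C8. The third is the saturated pair C3 and C9, with C3 attached to C4 and C9 attached to C8. Any two bridges and the bridgeheads make a six-membered ring. C4 carries the ester group and no hydrogen, while C8 carries one hydrogen. C3 and C9 each carry two hydrogens and no other group.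

Two bonds break: C4-C3 and C8-C9. They are the bonds that tie the saturated bridge to the bridgeheads. C9-C3, a single bond in the reactant, rises to a double bond, and that pair leaves as ethene, `C=C`. No new bond joins atoms that were apart. C4-C11, C4-C5, C10-C8 and C8-C7, single bonds in the reactant, gain double-bond character. C11-C10 and C7-C5, double bonds in the reactant, become bonds of the new arene ring in `COC(=O)[c:4]1[cH:11][cH:10][cH:8][c:7](C#N)[c:5]1C#N`. On that ring C4 bears the ester group, C5 and C7 bear the cyano groups, and C8, C10 and C11 bear one hydrogen each.

Both barriers are electronic energies in the gas phase, counted from the reactant at its lowest located minimum, on geometries from B3LYP-D3(BJ)/def2-SVP. The barrier of this step: 28.6 kcal/mol at B3LYP-D3(BJ)/def2-SVP; 26.3 kcal/mol at B3LYP-D3(BJ)/def2-TZVP; the move, -2.3 kcal/mol. Eight of ten of the 111 steps of its class computed alike show a move between -2.8 kcal/mol and -2.1 kcal/mol, with a median of -2.5 kcal/mol: this step lies inside that span. Add the class's median to a barrier at B3LYP-D3(BJ)/def2-SVP: in eight of ten or more of these steps the sum lay within 0.4 kcal/mol of the barrier at B3LYP-D3(BJ)/def2-TZVP; on a next step of the class allow for as much. For this step too the sum came within the allowance: 26.1 kcal/mol, 0.2 kcal/mol from its barrier at B3LYP-D3(BJ)/def2-TZVP; with nothing added the two barriers lie 2.3 kcal/mol apart; this step is one of the 111 steps counted. With the geometries unchanged, a better level, ωB97M-V/def2-TZVP, gives this step a barrier of 35.6 kcal/mol.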